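`O=[C:11]1[O:5][C@@H:3]2[CH:1]=[CH:10][C@@:7]1(C(F)(F)F)[C:6](C(F)(F)F)=[CH:9]2>>O=[C:11]=[O:5].FC(F)(F)[c:7]1[cH:10][cH:1][cH:3][cH:9][c:6]1C(F)(F)F`

`C[C:6]1=[CH:9][C@H:3]2[O:5][C:11](=O)[C@:7]1(C(F)(F)F)[CH:10]=[CH:1]2>>O=[C:11]=[O:5].C[c:6]1[c:7](C(F)(F)F)[cH:10][cH:1][cH:3][cH:9]1`

The pair shown is made of two reactions of a single class: each time, from left to right as drawn, a retro-Diels-Alder loss of carbon dioxide from the bicyclic adduct of a 2-pyrone and an alkyne.

In both the trifluoromethyl member and the methyl member, the left-hand side is one bicyclic molecule in which C3 and C7 are the bridgeheads, joined through C1 and C10, through C9 and C6, and through O5 and C11, with C11 carrying a carbonyl oxygen. The right-hand side is two molecules: carbon dioxide and a disubstituted benzene ring made up of C7, C10, C1, C3, C9 and C6. The same bonds change in both members. C7-C11 and C3-O5 break, and no bond joins atoms that were unbonded on the left-hand side. O5-C11 rises to a double bond in carbon dioxide. C7-C10, C7-C6, C1-C3 and C3-C9 gain double-bond character as bonds of the benzene ring, while C10-C1 and C6-C9, drawn double on the left-hand side, lose double-bond character in that ring. The one changed group stands on C6: a trifluoromethyl group in the trifluoromethyl member, a methyl group in the methyl member. On the left-hand side, C6 is an atom of C7-C6 and C6-C9, and it is next to C7, whose bond to C11 breaks; C9 separates it from C3. On the right-hand side, the group sits on the benzene ring, with C6 next to C7.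

Reactants and products keep the structures optimised at B3LYP-D3(BJ)/def2-SVP, at whichever level their energy is computed; both reaction energies are defined alike: the difference between the separate, relaxed molecules of the two sides, with the left-hand side subtracted; reaction energies are ranked with their signs, the more negative being the lower, and not ranked at 1.0 kcal/mol or less apart; only the level changes; the reaction energies stay electronic and in the gas phase. For the reaction energy at M06-2X/def2-TZVP the calculation returns -49.8 kcal/mol for the trifluoromethyl member and -47.6 kcal/mol for the methyl member; the two differ by 2.2 kcal/mol, with the trifluoromethyl member the lower. The trifluoromethyl member's reaction energy at ωB97M-V/def2-TZVP amounts to -47.0 kcal/mol, the methyl member's to -45.2 kcal/mol; the difference comes to 1.8 kcal/mol, and the lower value belongs to the trifluoromethyl member. The methyl member's reaction energy less the trifluoromethyl member's equals the energy of an exchange on paper, in which the methyl member's reaction runs forwards and the trifluoromethyl member's backwards. The shifts from M06-2X/def2-TZVP to ωB97M-V/def2-TZVP are +2.8 kcal/mol (the trifluoromethyl member) and +2.4 kcal/mol (the methyl member); that takes the difference from +2.2 kcal/mol to +1.8 kcal/mol: a change of 0.4 kcal/mol. Within the class (329 counted pairs from 247 reactions), one reaction energy shifts by 2.7 kcal/mol and a pair's difference by 0.2 kcal/mol (median sizes); in eight pairs out of ten the difference changes by 0.3 kcal/mol at most; a lower member is named at M06-2X/def2-TZVP in 245 pairs; at ωB97M-V/def2-TZVP that member stays lower in 231, gives way in none, and the call is too close in 14; the pairs counted for the class include this pair. Looking ahead to the next pair of this class, the difference at ωB97M-V/def2-TZVP can be put equal to the one at M06-2X/def2-TZVP, a rule that is off by 0.3 kcal/mol or less eight times out of ten; the ranking is kept in 231 of 245 ranked pairs; single reaction energies are shifted at least twice as much, 2.7 kcal/mol against 0.2 kcal/mol in the median; the counts compare one setting with the other and give no verdict on either level. Carried over unchanged, this pair's difference would be off by 0.4 kcal/mol, outside the 0.3 kcal/mol allowed; at M06-2X/def2-TZVP as at ωB97M-V/def2-TZVP, the lower reaction energy belongs to the trifluoromethyl member.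

How often such an estimate holds was counted on some computed cases of the class; for further cases it may hold less often.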